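`N#Cc1cccc([S@@:2](=O)[O:6][CH2:4][C:7](Cl)=[CH2:1])c1`

Take the five atoms S2, O6, C4, C7 and C1: at the transition state they form a ring, and in that ring the bonds change. Here is the reaction as drawn: `N#Cc1cccc([S@@:2](=O)[O:6][CH2:4][C:7](Cl)=[CH2:1])c1>>N#Cc1cccc([S:2](=O)([CH2:1][C:7](Cl)=[CH2:4])=[O:6])c1`.

As drawn, from left to right, this step is a [2,3] rearrangement of an allyl sulfinate to an allyl sulfone.

Read the left side with me. S2 carries O6, and O6 carries C4. C4 is joined to C7, the carbon with the chlorine, and C7 is double-bonded to the end methylene C1. Now the right side: C1 is bonded to S2, and C4 is the end methylene. So the three-carbon chain is attached to sulfur through its other end.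

What has to change? C1-S2 forms and C4-O6 breaks. C7-C4 rises to a double bond, C1-C7 drops to a single bond, and O6-S2 gains double-bond character.

What is open, then? How high is the saddle point of this shift? From where do you count it? And what becomes of the number when you change the level?

Start with the convention for this case. Unless the sentence names something else, read every energy as electronic energy at ωB97M-V/def2-TZVP on geometries from B3LYP-D3(BJ)/def2-SVP in the gas phase and every barrier as measured from the reactant at its lowest located minimum. On that footing, the climb to the saddle point comes out as a barrier of 37.1 kcal/mol in electronic energy above the reactant at its lowest located minimum at ωB97M-V/def2-TZVP//B3LYP-D3(BJ)/def2-SVP in the gas phase.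

Is there another place to start counting? One molecule reacts here, so the count involves no partners. The path does have a starting point of its own, the minimum at its reactant end. From there the calculation finds a barrier of 36.3 kcal/mol in electronic energy above the minimum at the reactant end of the path at ωB97M-V/def2-TZVP//B3LYP-D3(BJ)/def2-SVP in the gas phase.

Now keep the geometries and change the level. On the geometries optimised at B3LYP-D3(BJ)/def2-SVP, the saddle point's and those of the minima on both sides, the barrier in electronic energy above the reactant at its lowest located minimum in the gas phase comes to 36.5 kcal/mol at B3LYP-D3(BJ)/def2-SVP, 43.1 kcal/mol at M06-2X/6-311+G(d,p), 40.3 kcal/mol at ωB97X-D/6-311+G(d,p) and 37.1 kcal/mol at ωB97M-V/def2-TZVP.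

How far does the number move against the level that made the geometries? From B3LYP-D3(BJ)/def2-SVP to M06-2X/6-311+G(d,p)//B3LYP-D3(BJ)/def2-SVP the barrier, counted from the reactant at its lowest located minimum, rises by 6.6 kcal/mol; both barriers are in electronic energy in the gas phase. For the other comparison, from B3LYP-D3(BJ)/def2-SVP to ωB97X-D/6-311+G(d,p)//B3LYP-D3(BJ)/def2-SVP the barrier, counted from the reactant at its lowest located minimum, rises by 3.8 kcal/mol; both barriers are in electronic energy in the gas phase.

And where does the step lead? The step has a 2.9 kcal/mol reaction energy in electronic energy between the minima at the two ends of the path at B3LYP-D3(BJ)/def2-SVP in the gas phase. It also has a -11.0 kcal/mol reaction energy in electronic energy between the minima at the two ends of the path at ωB97M-V/def2-TZVP//B3LYP-D3(BJ)/def2-SVP in the gas phase.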